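Let us read the bonds that change off the drawing: `O/[CH:9]=[CH:2]/O.C[C:4](N)=[O:7]>>C[C@@:4]1(N)[O:7][C@H:2](O)[C@H:9]1O`. We have an ethene-diol, a hydroxyl group on each alkene carbon, and acetamide with its carbonyl group. C4-C9 forms and O7-C2 forms, and the product as drawn is a four-membered ring holding one oxygen. For the start of the path, the reactant end of the path is one complex in which the two partners lie side by side.

Reactant end of the path, transition state, product end: in that order, the labelled atoms' IAO charges, at B3LYP-D3(BJ)/def2-SVP, in e: C9 -0.06, -0.16, 0.04; C2 0.03, 0.24, 0.26; O7 -0.49, -0.60, -0.44; C4 0.45, 0.44, 0.32. O7 is the carbonyl oxygen of the amide and C9 is the alkene carbon that bonds to the carbonyl carbon, and among the labelled atoms O7 and C9 have become more negative on the way to the transition state, by 0.11 e and 0.10 e, more than any other. C2 is the other alkene carbon, carrying its own hydroxyl group and bound for the oxygen of the ring, and among the labelled atoms C2 has become more positive by 0.21 e on the way to the transition state, more than any other. For the same oxygen and its carbon partner across the ring, at the transition state O7 is more negative than at the reactant end of the path, by 0.11 e, and than at the product end, by 0.16 e; at the transition state C9 is more negative than at the reactant end of the path, by 0.10 e, and than at the product end, by 0.20 e.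

Bond by bond, the Wiberg order (IAO basis, at B3LYP-D3(BJ)/def2-SVP) at the reactant end of the path, the transition state, the product end: C4-C9 0.00, 0.38, 0.92; O7-C2 0.00, 0.34, 0.93; C2-C9 1.77, 1.20, 0.94; C4-O7 1.64, 1.21, 0.89. A synchronicity of 1 would mean that the bonds that form or break (C4-C9 and O7-C2) have all gone through the same share of their change in bond order at the transition state; it is 0.94, and the bonds that only change their order are not counted in it. Reactant end of the path, transition state, product end: in that order, the sum of the Wiberg orders of the changing bonds that end at one atom: O7 (O7-C2 and C4-O7): 1.64, 1.55, 1.82, the transition state's neither the lowest nor the highest of the three by as much as 0.10; C9 (C4-C9 and C2-C9): 1.77, 1.58, 1.86, the transition state's the lowest of the three; C2 (O7-C2 and C2-C9): 1.77, 1.54, 1.87, the transition state's the lowest of the three. Where a labelled atom with two or more changing bonds is more negative at the transition state than at either end of the path, the sum of these bonds' orders is lowest at the transition state, by 0.10 or more against both ends, in 95 of every 100 such atoms in the steps computed for this set as this one was, neither lowest nor highest by that much in 5, and highest in 0; O7 belongs to the 5 in which it is neither; C9 belongs to the 95 with the lowest sum at the transition state.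

The reacting atoms form a ring of four atoms at the transition state, and for reaching it from the diol and the amide the calculation gives a 53.8 kcal/mol barrier in electronic energy above the separated molecules at ωB97M-V/def2-TZVP//B3LYP-D3(BJ)/def2-SVP in the gas phase.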